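How far apart do the two ways of closing these two molecules into one ring come out?

Notes to self, starting from the structures. The azide is `N#CC[N:8]=[N+:9]=[N-:1]`: N8 carries the cyanomethyl group, N9 sits in the middle of the nitrogen chain, and N1 is the terminal nitrogen with nothing else on it. The partner is `COC(OC)[C:6](C)=[CH2:7]`: C6 carries a methyl group and the dimethoxymethyl group, and C7 is the bare methylene end of the double bond. Each end of the nitrogen chain has to bond to one carbon, and there are exactly two ways of pairing them.

Way one, the path named substituted carbon at substituted nitrogen, is `N#CC[N:8]=[N+:9]=[N-:1].COC(OC)[C:6](C)=[CH2:7]>>COC(OC)[C@:6]1(C)[N:8](CC#N)[N:9]=[N:1][CH2:7]1`. Two bonds form here, N8-C6 and N1-C7, and the carbon bearing both groups ends up joined to the nitrogen bearing the cyanomethyl group. Way two, named substituted carbon at terminal nitrogen, is `N#CC[N:8]=[N+:9]=[N-:1].COC(OC)[C:6](C)=[CH2:7]>>COC(OC)[C@@:6]1(C)[N:1]=[N:9][N:8](CC#N)[CH2:7]1`. Here the pairing is crossed: N8-C7 and N1-C6 form, and the carbon bearing both groups ends up joined to the bare terminal nitrogen. Both products hold a five-membered ring of N8, N9, N1, C6 and C7. In both, C6-C7 drops to a single bond and N8-N9 drops to a single bond. So the fork is a matter of who pairs with whom.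

A note for later: bond orders are Wiberg bond orders in the IAO basis, at B3LYP-D3(BJ)/def2-SVP. Open questions for each path: how long are the new bonds at the transition state, how far has each come, and what barrier does the path have?

Take the pairing of N8 with C6 and N1 with C7 to its saddle point, where the reacting atoms form a ring of five atoms. The calculation places it at 2.22 Å for N8-C6 and 2.10 Å for N1-C7 at the transition state of the substituted carbon at substituted nitrogen path. N8-C6 has made 28% of its change in bond order, and N1-C7 has made 38% of its change in bond order.

Now the crossed pairing, again with a ring of five reacting atoms. The optimised structure has 2.17 Å for N8-C7 and 2.19 Å for N1-C6 at the transition state of the substituted carbon at terminal nitrogen path. N8-C7 has made 33% of its change in bond order, and N1-C6 has made 33% of its change in bond order.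

Now the energies. Unless the sentence names something else, read every energy as electronic energy at ωB97M-V/def2-TZVP on geometries from B3LYP-D3(BJ)/def2-SVP in the gas phase and every barrier as measured from the separated molecules. In the calculation, the barrier in electronic energy above the separated molecules at ωB97M-V/def2-TZVP//B3LYP-D3(BJ)/def2-SVP in the gas phase on the substituted carbon at terminal nitrogen path, 16.3 kcal/mol, and that on the substituted carbon at substituted nitrogen path, 16.9 kcal/mol, are about the same. Put as a gap, the barrier in electronic energy above the separated molecules at ωB97M-V/def2-TZVP//B3LYP-D3(BJ)/def2-SVP in the gas phase of the substituted carbon at substituted nitrogen path and that of the substituted carbon at terminal nitrogen path lie 0.6 kcal/mol apart, which counts as about the same. For the question I started with, the substituted carbon at terminal nitrogen path and the substituted carbon at substituted nitrogen path lie too close to name a winner.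

Next, the two saddle points themselves. Where do they sit along their paths? The transition state is early in both paths. Within each path, how do the two new bonds compare in length? For the pairing of N1 with C7, N1-C7 at the transition state of the substituted carbon at substituted nitrogen path, 2.10 Å, is shorter than N8-C6, 2.22 Å. For the crossed pairing, N8-C7 at the transition state of the substituted carbon at terminal nitrogen path, 2.17 Å, and N1-C6, 2.19 Å, are about the same.

And the two ring products? The reaction energy in electronic energy between the separate, relaxed molecules of the two sides at ωB97M-V/def2-TZVP//B3LYP-D3(BJ)/def2-SVP in the gas phase on the substituted carbon at terminal nitrogen path, -36.1 kcal/mol, and that on the substituted carbon at substituted nitrogen path, -35.2 kcal/mol, are about the same.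

For later, the two barriers once more, from the geometry calculation: the barrier in electronic energy above the separated molecules at B3LYP-D3(BJ)/def2-SVP in the gas phase on the substituted carbon at terminal nitrogen path, 9.5 kcal/mol, and that on the substituted carbon at substituted nitrogen path, 9.8 kcal/mol, are about the same.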